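The task is to follow the reaction `CC(C)/[CH:3]=[S+:9]/[O-:1].C[C:7](C(F)(F)F)=[CH2:4]>>CC(C)[C@@H:3]1[S:9][O:1][CH2:4][C@@:7]1(C)C(F)(F)F` along its path, from the two partners on the left to the ring on the right.

On the left, C3 carries one hydrogen and an isopropyl group and is double-bonded to S9, and S9 in turn holds O1. As drawn, S9 bears a formal positive charge and O1 a formal negative one. In the other partner, C7 carries a methyl group and a trifluoromethyl group and is double-bonded to C4, a methylene end. C4 has two hydrogens on it, and C7 has none. On the right stands a five-membered ring of one sulfur, one oxygen and three carbons, with sulfur and oxygen as neighbours. Its formal charges are gone. Walking round the ring gives C3, S9, O1, C4, C7 and back to C3. The groups on C3 and C7 are the same on both sides.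

Reading the two sides against each other, two bonds form: C3-C7 joins the carbon with the isopropyl group to the carbon with the trifluoromethyl group, and O1-C4 joins the oxygen to the methylene end. C3-S9 drops to a single bond, and C7-C4 drops to a single bond.

As drawn, from left to right, this step is a 1,3-dipolar cycloaddition of a sulfine (a thiocarbonyl oxide) to an alkene.

In the calculation the transition state has its reacting atoms in a ring of five atoms, and its shape is endo. Endo and exo go by the alkene's methyl group here, and not by its trifluoromethyl group. Unless something else is named, an energy here is an electronic energy at B3LYP-D3(BJ)/def2-SVP in the gas phase, and a barrier is counted from the complex of the two partners. The charges are IAO charges and the bond orders are of Wiberg's kind, in the IAO basis.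

Take the two contacts that become bonds, C3-C7 and O1-C4. 26% into the stretch of the path in which the bonds change, the electronic energy at B3LYP-D3(BJ)/def2-SVP in the gas phase stands at 12.1 kcal/mol above the complex of the two partners; C3-C7 is 2.57 Å long (bond order 0.12), O1-C4 is 2.25 Å long (0.17).

Where does the transition state lie? The transition state comes at 48% of the stretch of the path in which the bonds change.

How high is it? Computed, the climb comes out as a barrier of 16.3 kcal/mol in electronic energy above the complex of the two partners at B3LYP-D3(BJ)/def2-SVP in the gas phase. Beside it stands a barrier of 25.1 kcal/mol in electronic energy above the complex of the two partners at ωB97M-V/def2-TZVP//B3LYP-D3(BJ)/def2-SVP in the gas phase.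

How far have the bond changes come at that saddle point? Judged by how far the bond changes have come, the transition state is early.

Do C3-C7 and O1-C4 change together or one after the other? C3-C7 is half changed at 59% of the stretch of the path in which the bonds change, and O1-C4 is half changed at 54% of that stretch.

In how many stages does the path run? The path runs in one stage.

Look once more at C3-C7 and O1-C4. 98% into the stretch of the path in which the bonds change, the electronic energy at B3LYP-D3(BJ)/def2-SVP in the gas phase stands at 17.6 kcal/mol below the complex of the two partners; C3-C7 is 1.79 Å long (bond order 0.88), O1-C4 is 1.46 Å long (0.95).

The point at 98% of that stretch is not the path's end: its energy stands 14.7 kcal/mol above the minimum at the product end of the path. The calculation gives a reaction energy in electronic energy between the minima at the two ends of the path at B3LYP-D3(BJ)/def2-SVP in the gas phase that comes to -32.3 kcal/mol. The def2-SVP basis is too small for the bonds of oxidised sulfur. B3LYP-D3(BJ)/def2-SVP puts this step's reaction energy too low: on the same geometries ωB97M-V/def2-TZVP gives -27.2 kcal/mol.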